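I start with what the forecaster could see. It had the structures, the bonds that change, the level and the medium. It had no number from the calculation: no energy, no length, no bond order. I take the same view now. Here is the step as drawn: `CC(=O)N(C)c1ccc(/[C:2](=[N:9]\C)[N:5]=[N+:1]=[N-:8])cc1>>CC(=O)N(C)c1ccc(-[c:2]2[n:9](C)[n:8][n:1][n:5]2)cc1`.

As drawn, from left to right, this step is an azide-tetrazole ring closure.

I read the left side. C2 carries the aryl ring, and that ring has an amide nitrogen para to C2. C2 is double-bonded to N9, and N9 carries a methyl group. C2 also holds the azide chain: N5, then N1, then N8. N8 is the terminal atom of that chain. Now the right side. The product has a five-membered ring. Its atoms by label are C2, N9, N8, N1 and N5. The new bond is N9-N8, and it is the only bond that forms. No bond breaks.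

So much for the drawing. I turn to the forecast. The forecaster pictured a pericyclic closure of the azide group onto the imine. It reasoned that the lowest reactant minimum would likely have the azide group turned away. It concluded that part of the barrier should therefore be conformational. It guessed a barrier height from that picture. It reasoned that gaining the ring would make the step strongly exothermic, and that this would push the transition state toward the reactant side. It thought the full gain of the ring would come only at the end. It expected N9-N8 to be still long at the transition state, and it judged the transition state early.

Now I take the calculation, one item at a time. Energies are given in electronic energy at ωB97M-V/def2-TZVP//B3LYP-D3(BJ)/def2-SVP in the gas phase, unless something else is named, and a barrier is counted from the reactant at its lowest located minimum. How high is the climb? The calculation gives a barrier of 14.9 kcal/mol in electronic energy above the reactant at its lowest located minimum at ωB97M-V/def2-TZVP//B3LYP-D3(BJ)/def2-SVP in the gas phase. The blind forecast of 21.0 kcal/mol for the barrier in electronic energy above the reactant at its lowest located minimum at ωB97M-V/def2-TZVP//B3LYP-D3(BJ)/def2-SVP in the gas phase came out 6.1 kcal/mol too high. I go on to the whole step. It carries a -23.2 kcal/mol reaction energy in electronic energy between the separate, relaxed molecules of the two sides at ωB97M-V/def2-TZVP//B3LYP-D3(BJ)/def2-SVP in the gas phase.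

Next, the path itself. The path has a single stage, and the saddle point has a single imaginary frequency of 282i cm-1. The new bond is my next question. The optimised structure places N9-N8 at 2.20 Å at the transition state. The forecast of 2.02 Å for N9-N8 came out 0.18 Å too short. The path ends with N9-N8 at 1.35 Å at the product end of the path.

Now I look at the electrons. Bond orders are Wiberg bond orders in the IAO basis and charges are IAO charges, at B3LYP-D3(BJ)/def2-SVP. I take the charges on the two atoms of the new bond. For the atom with the methyl group I have -0.32 e on N9 at the reactant end of the path, and then -0.25 e on N9 at the transition state. The terminal atom of the chain has -0.14 e on N8 at the reactant end of the path, and then -0.08 e on N8 at the transition state.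

Then the bond orders, all at the saddle point. The closing bond shows an N9-N8 bond order of 0.31. N9-N8 has made 23% of its change in bond order. The three others I set in a row: a C2-N5 bond order of 1.07, an N9-C2 bond order of 1.74 and an N1-N8 bond order of 2.20.

That leaves the look of the transition state. The blind forecast that the transition state would be early holds: the saddle point is early.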